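Which groups sit on or next to the reacting atoms of `CCOC(=O)[C:7](=[CH2:2])[CH2:5][N:3]=[N+:4]=[N-:9]>>CCOC(=O)[C:7]([CH2:2][N:9]=[N+:4]=[N-:3])=[CH2:5]`? C7 carries the ethyl ester group and stands between two methylene carbons: C2, joined to it by the double bond, and C5, joined to it by a single bond. C5 carries the azide group through N3, and the nitrogen chain runs from N3 through N4 to N9, the free end. C2 and C5 each bear two hydrogens and no further group.

The step drawn here, read from left to right, is a [3,3]-sigmatropic shift of an allylic azide (Winstein rearrangement). The molecules on the two sides of this step are the same, though atoms have changed places: the step is degenerate.

Which bonds change, and between which atoms? N9-C2 forms and N3-C5 breaks. C5-C7 rises to a double bond, and C7-C2 drops to a single bond.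

What does the right-hand structure look like at these atoms? C2 now carries the azide group through N9, and N3 is the free end of the chain. C5 is the methylene end of the double bond to C7. As drawn, N4 bears the formal positive charge on both sides, while the formal negative charge stands on N9 on the left and on N3 on the right.

The structures are the gas-phase ones throughout, and a solvent model is laid on them in single-point calculations; the zero of every barrier is the reactant at its lowest located minimum; one level serves throughout, B3LYP-D3(BJ)/def2-SVP, and the energies are electronic. This step has a barrier of 26.7 kcal/mol in the gas phase and one of 25.9 kcal/mol in a conductor-like polarizable continuum model of toluene; that makes a shift of -0.8 kcal/mol. Looking at all 140 counted steps of this class, the same change of medium shifts the barrier by -0.9 kcal/mol in the median, and by -1.4 kcal/mol to -0.4 kcal/mol in eight of ten; this step, itself counted, lies within that span. Should a further step of the class come up, the estimate of the barrier in the conductor-like model of toluene is the value in the gas phase less 0.9 kcal/mol, plus or minus 0.5 kcal/mol, the span's greatest distance from the median; the margin speaks of the shift alone and leaves open whether the continuum model is right; the margin of this class is larger than half of its median shift (0.5 kcal/mol against 0.9 kcal/mol): in eight of ten counted steps the barrier shifts the same way, by -1.4 kcal/mol at one end and -0.4 kcal/mol at the other. This step's barrier by the rule is 26.7 kcal/mol less 0.9 kcal/mol, which is 25.8 kcal/mol; in the conductor-like model of toluene the calculation finds 25.9 kcal/mol; the gap, 0.1 kcal/mol, lies inside the margin; the barrier in the gas phase, left as it is, lies 0.8 kcal/mol from the value computed in the conductor-like model of toluene.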